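The question is what "the barrier" of the step below amounts to once the kind of energy, the level of theory and the medium are each named. The step as drawn is `C[S:6][O:7][C@H:4](C)[C:9]#[C:8]CC#N>>C[S@:6](=[O:7])[C:8](CC#N)=[C:9]=[CH:4]C`. On the left, S6 carries a methyl group and is joined to O7. O7 sits on C4, which bears a methyl group and a hydrogen and stands next to C9. C9 and C8 share a triple bond, and C8 carries a cyanomethyl group. Two drawn bonds are at stake in the same step: the new bond C8-S6 forms, and C4-O7 breaks. On the right, S6 holds O7 by a double bond, and C8, C9 and C4 stand in a chain of two double bonds. S6, O7, C4, C9 and C8 form a ring of five atoms at the transition state. The step drawn here, read from left to right, is a [2,3]-sigmatropic rearrangement of a propargylic sulfenate to an allenyl sulfoxide.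

How high does the saddle point stand above the reactant? How far does that height move from one kind of energy to the next, from one level to the next, and from one medium to the next? The setting, unless another is named: electronic energy, ωB97M-V/def2-TZVP//B3LYP-D3(BJ)/def2-SVP, the gas phase, with a barrier measured from the reactant at its lowest located minimum. On that footing the calculation finds a barrier of 19.9 kcal/mol above the reactant at its lowest located minimum, in electronic energy at ωB97M-V/def2-TZVP//B3LYP-D3(BJ)/def2-SVP in the gas phase.

With zero-point energy included, the saddle point stands at a barrier of 18.6 kcal/mol above the reactant at its lowest located minimum, in electronic energy with zero-point energy at ωB97M-V/def2-TZVP//B3LYP-D3(BJ)/def2-SVP in the gas phase. Enthalpy comes next, and the step has a barrier of 18.2 kcal/mol above the reactant at its lowest located minimum, in enthalpy at ωB97M-V/def2-TZVP//B3LYP-D3(BJ)/def2-SVP in the gas phase. The enthalpy of activation is the enthalpy difference between the transition state and the reactant, with zero-point and thermal terms included at a chosen temperature. Free energy then gives a barrier of 20.2 kcal/mol above the reactant at its lowest located minimum, in free energy (harmonic, 1 atm) at ωB97M-V/def2-TZVP//B3LYP-D3(BJ)/def2-SVP in the gas phase. The treatment of the low modes gives a barrier of 19.4 kcal/mol above the reactant at its lowest located minimum, in free energy (low modes after Grimme, 1 atm) at ωB97M-V/def2-TZVP//B3LYP-D3(BJ)/def2-SVP in the gas phase. The standard state is the next choice, and the harmonic treatment gives a barrier of 20.2 kcal/mol above the reactant at its lowest located minimum, in free energy (harmonic, 1 M) at ωB97M-V/def2-TZVP//B3LYP-D3(BJ)/def2-SVP in the gas phase. The low-mode treatment gives a barrier of 19.4 kcal/mol above the reactant at its lowest located minimum, in free energy (low modes after Grimme, 1 M) at ωB97M-V/def2-TZVP//B3LYP-D3(BJ)/def2-SVP in the gas phase.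

Now the level of theory, with the structures held in place. Here one set of structures, the saddle point and the minima on both sides as optimised at B3LYP-D3(BJ)/def2-SVP, gives a barrier in electronic energy above the reactant at its lowest located minimum in the gas phase of 18.6 kcal/mol at B3LYP-D3(BJ)/def2-SVP, 20.8 kcal/mol at B3LYP/6-31G(d), 25.4 kcal/mol at M06-2X/6-31G(d), 14.2 kcal/mol at PBE0-D3(BJ)/def2-TZVP and 19.9 kcal/mol at ωB97M-V/def2-TZVP.

Last come the continuum media. At B3LYP-D3(BJ)/def2-SVP, in electronic energy, a conductor-like polarizable continuum model of acetonitrile in place of the gas phase moves the barrier, counted from the reactant at its lowest located minimum, by 0.6 kcal/mol: the two values count as about the same; at B3LYP-D3(BJ)/def2-SVP, in electronic energy, the SMD (solvation model based on density) continuum model of acetonitrile in place of the gas phase moves the barrier, counted from the reactant at its lowest located minimum, by 0.8 kcal/mol: the two values count as about the same. Then at B3LYP-D3(BJ)/def2-SVP, in electronic energy, a conductor-like polarizable continuum model of toluene in place of the gas phase moves the barrier, counted from the reactant at its lowest located minimum, by 0.3 kcal/mol: the two values count as about the same; at B3LYP-D3(BJ)/def2-SVP, in electronic energy, the SMD (solvation model based on density) continuum model of toluene in place of the gas phase moves the barrier, counted from the reactant at its lowest located minimum, by 0.5 kcal/mol: the two values count as about the same.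

The path leads on to the product. The step shows a reaction energy of 6.2 kcal/mol between the minima at the two ends of the path, in electronic energy at B3LYP-D3(BJ)/def2-SVP in the gas phase. It also has a reaction energy of -1.9 kcal/mol between the minima at the two ends of the path, in electronic energy at ωB97M-V/def2-TZVP//B3LYP-D3(BJ)/def2-SVP in the gas phase.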